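`O=C[C:8]1=[CH:3][CH2:4][O:7][S@:2](=O)[CH2:5]1`

What should I look at in this sulfur ring before I put any figure on the step?

Begin with what sits on and beside the reacting atoms: an aldehyde group stands on C8, the ring carbon bonded to C5, in the reaction as drawn, `O=C[C:8]1=[CH:3][CH2:4][O:7][S@:2](=O)[CH2:5]1>>O=C[C:8]([CH:3]=[CH2:4])=[CH2:5].O=[S:2]=[O:7]`.

As drawn, from left to right, this step is a retro-hetero-Diels-Alder loss of sulfur dioxide from a sultine to a diene.

The reactant is a six-membered ring of C8, C3, C4, O7, S2 and C5, with a double bond between C8 and C3. C3 bears one hydrogen. C5 and C4 are methylene carbons, C5 bonded to S2 and C4 bonded to O7. S2 carries a further double-bonded oxygen outside the ring and is a stereocentre as drawn. The products are an open-chain diene whose methylene ends are C5 and C4, and sulfur dioxide, which holds S2, O7 and the outer oxygen. C5-S2 breaks and C4-O7 breaks. C5-C8 rises to a double bond, C3-C4 rises to a double bond, and O7-S2 rises to a double bond, while C8-C3 drops to a single bond.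

All energies are electronic energies in the gas phase; one set of geometries, optimised at B3LYP-D3(BJ)/def2-SVP, serves both levels; each reaction energy is taken between the separate, relaxed molecules of the two sides.

For this step the calculation gives a reaction energy of 18.6 kcal/mol at B3LYP-D3(BJ)/def2-SVP and of 12.6 kcal/mol at ωB97M-V/def2-TZVP: the reaction energy shifts by -6.0 kcal/mol.

In this class, with 326 steps counted, shifts run from -6.9 kcal/mol to -4.1 kcal/mol in eight cases of ten, with a median of -5.8 kcal/mol; this step is among those counted and lies inside that span.

On a further step of the class, take 5.8 kcal/mol off the value at B3LYP-D3(BJ)/def2-SVP, and the result estimates that step's reaction energy at ωB97M-V/def2-TZVP, with a margin of 1.7 kcal/mol, that span's farthest reach from its median; what the margin covers is the shift's spread among the counted steps, not the error of either level.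

Applied to this step, the rule turns 18.6 kcal/mol into 12.8 kcal/mol (less 5.8 kcal/mol), where ωB97M-V/def2-TZVP gives 12.6 kcal/mol, a gap of 0.2 kcal/mol, inside the margin.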